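Student: How close can somebody get to the transition state of this allyl shift from the drawings alone, and what does the calculation say, item by item?

The forecaster thought at once of a sigmatropic shift of an allyl aryl ether through a cyclic transition state. Let me put the drawings beside that thought. The reactant is `CC(=O)[c:2]1[cH:3][cH:6][cH:12][c:5]([O:10][CH2:9][CH:11]=[CH2:1])[cH:8]1`, and the product is `CC(=O)[C:2]1=[CH:3][CH:6]=[CH:12][C:5](=[O:10])[C@H:8]1[CH2:1][CH:11]=[CH2:9]`. In the reactant O10 sits on ring carbon C5 and carries the allyl chain C9, C11, C1. The neighbouring ring carbon C8 bears a hydrogen, and beyond it C2 carries the acetyl group. In the product the allyl chain hangs on C8 through its other end. Reading the two drawings against each other, C8-C1 forms and O10-C9 breaks. C5-O10 rises to a double bond, and C9-C11 rises to a double bond, while C11-C1 drops to a single bond. The six-membered carbon ring of the product is drawn as a dienone with a saturated C8.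

Now the reasoning from there. The forecaster reasoned that the acetyl group next to the site of attack would do nothing to help the new bond. It thought that the group would push the barrier somewhat above that of the unsubstituted ether. The forecaster argued that freezing the allyl chain and giving up the ring's cyclic conjugation should both cost free energy, so it expected a high gas-phase barrier. For the geometry, the forecaster pictured the breaking bond as already stretched and expected the forming bond to be still long. On the position of the saddle point along the path, the forecaster guessed that it would be central.

On to the calculation, beginning with geometry. The transition state has the chair shape, and the optimised structure carries a single imaginary frequency of 379i cm-1. Within that mode, C8-C1 makes up 48% of the stretching of the two forming and breaking bonds in the imaginary mode, and O10-C9 makes up 52% of the stretching of the two forming and breaking bonds in the imaginary mode. The new carbon-carbon contact comes next: the saddle point has C8-C1 at 2.18 Å at the transition state, against C8-C1 at 1.57 Å at the product end of the path. The blind forecast of 2.20 Å for C8-C1 at the transition state came out 0.02 Å too long, which counts as a hit. The ether bond starts with O10-C9 at 1.42 Å at the reactant end of the path, and the saddle point shows O10-C9 at 2.11 Å at the transition state. On this length, the forecast of 1.95 Å for O10-C9 came out 0.16 Å too short.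

Lengths tell only part of how far a bond has come, and bond orders tell the rest. A word on definitions: by bond order is meant the Wiberg bond order in the IAO basis, by charge the IAO charge, at B3LYP-D3(BJ)/def2-SVP. The calculation finds a C8-C1 bond order of 0.37 at the transition state and an O10-C9 bond order of 0.30. As shares of the whole change, C8-C1 stands at 40% of its change in bond order, and O10-C9 stands at 68% of its change in bond order. O10-C9 is further along than C8-C1 at the transition state. The rest of the framework is in motion too. The carbonyl to be has a C5-O10 bond order of 1.44 at the transition state, and the allyl fragment has a C9-C11 bond order of 1.51 and a C11-C1 bond order of 1.43. Around C8 the ring shows a C8-C5 bond order of 1.19 and a C2-C8 bond order of 1.22. The measure of evenness over these changes is a synchronicity of 0.74 at the transition state, and the path runs in one stage. The oxygen is worth a look as well: the computed structures have O10 with a charge of -0.33 e at the reactant end of the path and O10 with a charge of -0.44 e at the transition state. Where, then, does the saddle point lie along the path? For the pair of bonds, the two forming and breaking bonds have made 54% of their change in bond order on average. The blind forecast that the transition state would be central holds: the saddle point is central.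

That leaves the energies, and a convention has to be fixed for them: the level is ωB97M-V/def2-TZVP//B3LYP-D3(BJ)/def2-SVP in the gas phase and the energies are given in free energy (harmonic, 1 atm), unless something else is named; a barrier is counted from the minimum at the reactant end of the path. Between reactant and dienone the computation yields a reaction energy of 8.7 kcal/mol in free energy (harmonic, 1 atm) between the minima at the two ends of the path at ωB97M-V/def2-TZVP//B3LYP-D3(BJ)/def2-SVP in the gas phase. The climb to the chair saddle point comes out as a barrier of 37.7 kcal/mol in free energy (harmonic, 1 atm) above the minimum at the reactant end of the path at ωB97M-V/def2-TZVP//B3LYP-D3(BJ)/def2-SVP in the gas phase. Set against that number, the blind forecast of 35.0 kcal/mol for the barrier in free energy (harmonic, 1 atm) above the minimum at the reactant end of the path at ωB97M-V/def2-TZVP//B3LYP-D3(BJ)/def2-SVP in the gas phase came out 2.7 kcal/mol too low.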